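The bonds to make and break are named in `C(=O)(c1c(OC(C)C)c2cc(ccc2[s+:1]1[O-:3])[O-])N.[CH3:9][Br:4]>>c1c([O-])cc2c(OC(C)C)c(C(=O)N)[s+:1](c2c1)[O:3][CH3:9].[Br-:4]`: O3-C9 forms and C9-Br4 breaks. In the substrate, O3 is bonded to S1 and bears a negative formal charge, S1 bears a positive one, and a second oxygen on the six-membered ring bears a negative charge as well. In the product, O3 is bonded to both S1 and C9 and carries no formal charge, the second oxygen keeps its charge, and Br4 stands alone as the bromide ion.

The drawing shows a displacement of halide from an alkyl halide by an anion.

How high is the saddle point of this step? And is that height one number or several?

To give it a figure: gas-phase electronic energy is meant, measured from the isolated molecules, unless noted. OrbMol v2 (a neural network potential) provided both geometries and energies. Taken that way, the step has a barrier that comes to 14.1 kcal/mol above the isolated molecules, in electronic energy. One initial conformer stands behind the barrier.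

What becomes of this figure when the kind of energy changes? The treatment of the low modes enters here: after Grimme, each vibration's entropy lies between that of a harmonic oscillator and that of a free rotor, and the softer the vibration, the closer to the rotor, while zero-point energy and enthalpy stay harmonic. The barrier measured from the separated molecules rises by 12.7 kcal/mol as free energy (298 K, 1 atm, Grimme's treatment of low modes) is used instead of electronic energy. The step then has a barrier that comes to 26.8 kcal/mol above the separate molecules, in free energy.

From where is the barrier counted? The two partners offer a second zero beside the one used so far. At this second zero this step has a barrier that comes to 24.4 kcal/mol above the complex of both partners, in electronic energy. The electronic barrier is 10.3 kcal/mol higher from the complex of both partners than from the separate molecules. The same saddle point also has a barrier that comes to 24.6 kcal/mol above the two partners' complex, in free energy. The potential imitates ωB97M-V/def2-TZVPD.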